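Student: Which bonds change when this ring gives off dihydrogen, and what does the step's reaction energy come to?

Tutor: Start from the drawing, `CC(=O)O[C:8]1=[CH:9][CH2:1]O[CH2:3]1>>CC(=O)O[c:8]1[cH:9][cH:1]o[cH:3]1.[H][H]`: an acetoxy group stands on C8, the ring carbon beside C3, and the ring oxygen is bonded to both C1 and C3, each of them a methylene carbon.

The step drawn here, read from left to right, is a loss of dihydrogen from a five-membered ring (a 1,4-elimination across the ring).

The left side is one molecule, `CC(=O)O[C:8]1=[CH:9][CH2:1]O[CH2:3]1`, a dihydrofuran ring with its double bond between C8 and C9. The right side is two molecules: the furan ester `CC(=O)O[c:8]1[cH:9][cH:1]o[cH:3]1` and dihydrogen, `[H][H]`. One bond is new, H1-H3, joining a hydrogen from each methylene carbon. Two bonds are gone: C1-H1 and C3-H3. C1 and C3 each carry one further hydrogen, which stays on the ring. With the furan ring read as alternating single and double bonds, C9-C8 drops to a single bond, C1-C9 rises to a double bond, and C8-C3 rises to a double bond.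

The class is one in which one molecule becomes two; energies, geometries and harmonic frequencies alike come from B3LYP-D3(BJ)/def2-SVP, gas phase; a reaction energy here is the product side's energy less the reactant side's, taken between the separate, relaxed molecules of the two sides; free energies are for ideal gases at 298.15 K, each species at 1 atm. The correction of this step is -14.2 kcal/mol: its reaction energy is 14.7 kcal/mol in electronic energy and 0.5 kcal/mol in free energy. The entropy term alone comes to -8.0 kcal/mol: two molecules move and turn freely where one did, and what was vibration is now free motion; zero-point energy and thermal enthalpy make up the other -6.2 kcal/mol of the correction. Leaving the class aside and counting all 8,144 computed steps in which one molecule becomes two, none larger than 24 non-hydrogen atoms, the corrections centre on a median of -15.1 kcal/mol, with four in five between -17.1 kcal/mol and -13.3 kcal/mol; a step of an unknown class can go by this: take 15.1 kcal/mol off its electronic reaction energy, give or take 2.0 kcal/mol. The margin is too narrow for some kinds of splitting, though, which take off about 18 kcal/mol. -14.7 kcal/mol is the median correction of 210 counted steps of this one class; four in five of them lie from -15.8 kcal/mol to -14.0 kcal/mol; this step lies inside that range. The reaction energy in free energy of a further step of this class is estimated by its electronic reaction energy less 14.7 kcal/mol, the margin being 1.1 kcal/mol, as far as that range reaches from the median; the margins told here describe the correction's spread, not the reaction energy's accuracy. On this step the coarser rule gives -0.4 kcal/mol against 0.5 kcal/mol computed: 0.9 kcal/mol apart, inside the coarser rule's margin of 2.0 kcal/mol. By the class's median, 14.7 kcal/mol less 14.7 kcal/mol, the estimate for this step is 0.0 kcal/mol: a gap of 0.5 kcal/mol to the computed 0.5 kcal/mol, inside the class's margin of 1.1 kcal/mol; on this step the class's rule is the closer of the two.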